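What can be read off the drawing alone? The reactant `[H]/[N:6]=[N:5]\[C:9](=O)[N:3](N)[CH3:1]` has a carbonyl carbon, C9, flanked by two nitrogens. On one side stands N5, doubly bonded to N6, which carries a hydrogen of its own. On the other side stands N3, which bears an amino group and the methyl carbon C1. H1 is one of the hydrogens on C1. The products are `N[N:3]=[CH2:1]` and `O=[C:9]=[N:5][NH2:6]`. In the drawn structures N6-H1 forms, C1-H1 breaks and N3-C9 breaks. C1-N3 rises to a double bond, C9-N5 rises to a double bond, and N5-N6 drops to a single bond. The reacting atoms C1, H1, N6, N5, C9 and N3 form a ring of six atoms at the transition state.

What would somebody say who has only these structures? The forecaster reasoned that the lone pair on N3 would push toward C1 and make H1 easier to remove than an ordinary alkyl hydrogen. It reasoned that the amino group on N3 would add to this push, and that the carbonyl oxygen would take up electron density as the fragments part. The forecaster thought that cutting a methyl hydrogen loose and cutting an amide-like link would still cost energy, so it expected a barrier typical of such ring-shaped hydrogen shifts with some relief from the heteroatoms. The hydrogen was expected to move while the heavy-atom cleavage would come afterwards. The transition state should lie midway, and the whole change should pass through one transition state in a single stage.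

Before any number can be weighed, its conventions have to be known: the level is B3LYP-D3(BJ)/def2-SVP in the gas phase and the energies are given in electronic energy, unless something else is named; a barrier is counted from the minimum at the reactant end of the path. The same holds for the measures of bonding: the bond orders are of Wiberg's kind, in the IAO basis and the charges are IAO charges.

Where do the atoms stand at the reactant end of the stretch, and what has been paid there? In the calculation, at 1% of the stretch of the path in which the bonds change the electronic energy at B3LYP-D3(BJ)/def2-SVP in the gas phase is 22.8 kcal/mol above the minimum at the reactant end of the path, with N6-H1 at 2.67 Å (bond order 0.01), C1-H1 at 1.11 Å (0.94), N3-C9 at 1.40 Å (1.06).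

How high is the top? The path's own level yields a barrier in electronic energy above the minimum at the reactant end of the path at B3LYP-D3(BJ)/def2-SVP in the gas phase that comes to 49.8 kcal/mol. A sceptic asks for a second opinion on the same geometry, and that one returns a barrier in electronic energy above the minimum at the reactant end of the path at ωB97M-V/def2-TZVP//B3LYP-D3(BJ)/def2-SVP in the gas phase that comes to 57.4 kcal/mol. On the height, then: the blind forecast of 33.0 kcal/mol for the barrier in electronic energy above the minimum at the reactant end of the path at B3LYP-D3(BJ)/def2-SVP in the gas phase lies 16.8 kcal/mol under the calculated value.

Where along the stretch does this top lie? The transition state comes at 57% of the stretch of the path in which the bonds change. Regarding its position, the blind forecast that the transition state would be central holds: judged by how far the bond changes have come, the transition state is central.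

How do the three bonds look at that place? The hydrogen sits between its two partners there: at 57% of the stretch of the path in which the bonds change the electronic energy at B3LYP-D3(BJ)/def2-SVP in the gas phase is 49.8 kcal/mol above the minimum at the reactant end of the path, with N6-H1 at 1.25 Å (bond order 0.52), C1-H1 at 1.43 Å (0.40), N3-C9 at 1.54 Å (0.79). For the comparison with the heavy-atom bond, at the transition state, N3-C9 is less advanced than C1-H1.

Does that fix a sequence over the whole path? C1-H1 reaches half of its change at 56% of the stretch of the path in which the bonds change, and N3-C9 reaches half of its change at 70% of that stretch. Turning to the sequence: the blind forecast that C1-H1 would change before N3-C9 along the path has the numbers leaning in its favour: they put C1-H1 ahead, though not by enough on every measure for a firm call.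

Is there any pause between the changes? The forecast that the path would run in one stage holds: along the path the bonds change in one stage.

What remains to be looked at is the product end, where the two fragments and the new bond to H1 can be inspected: at 100% of the stretch of the path in which the bonds change the electronic energy at B3LYP-D3(BJ)/def2-SVP in the gas phase is 30.7 kcal/mol above the minimum at the reactant end of the path, with N6-H1 at 1.02 Å (bond order 0.90), C1-H1 at 2.46 Å (0.01), N3-C9 at 2.12 Å (0.16).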